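The forecaster in this case saw the structures, the bonds that change, the level and the medium, and it saw no number of the calculation. The reaction as drawn is `n1(nc([c:9](c1C(=O)NCc1ccc(C(C)(C)C)cc1)[Cl:2])CCC)C.c1[c:1]([O-:6])ccc(F)c1>>[c:1]1(ccc(cc1)F)[O:6][c:9]1c(n(C)nc1CCC)C(NCc1ccc(cc1)C(C)(C)C)=O.[Cl-:2]`. The drawing shows an attack by an anionic nucleophile at an aromatic carbon that bears a halogen. The substrate carries Cl2 on C9, a carbon of its five-membered ring, and that ring holds two adjacent nitrogens. In the 4-fluorophenoxide the negative charge is drawn on O6, which is bonded to C1. C9-O6 forms and C9-Cl2 breaks, and chloride is the other product.

The forecaster reasoned that C9 was the central carbon of the pyrazole and therefore a poor electrophile. It reasoned that the neighbouring carboxamide group was the only real activation, since its carbonyl could accept some negative charge. The ring nitrogens were expected to add only a slight pull. The forecaster pictured one transition state with both bonds partly formed at C9. In the gas phase the phenoxide should bind strongly to the amide hydrogen, and that contact would have to weaken as O6 moved toward C9. The localised charge on oxygen would also have to spread into a poor acceptor ring. The forecaster concluded that these costs would push the barrier up. A poorly activated ring should give a fairly advanced transition state. The carbon-oxygen bond should be well formed there, and the carbon-chlorine bond should be clearly stretched. The forecaster argued that departure of chloride would relieve the charge on the ring.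

The neural network potential OrbMol v2 produced coordinates and energies. Gas-phase free energy (298 K, 1 atm, Grimme's treatment of low modes) is meant, counted from the complex of the two partners. The calculation arrives at a barrier that comes to 35.9 kcal/mol; the blind guess of 35.0 kcal/mol for the barrier proved 0.9 kcal/mol too low. Next comes a -16.5 kcal/mol reaction energy between the path's two minima, where the products lie together as one complex. Just one starting conformer and arrangement of the partners was followed.

The geometry of the saddle point remains. The charges and the Wiberg bond orders were taken from GFN2-xTB. The two bonds at the reacting carbon show C9-O6 with a bond order of 0.47 at the saddle and C9-Cl2 with a bond order of 0.83. On the phenoxide side stands C1-O6 with a bond order of 1.21. The optimised saddle point shows C9-O6 at 1.79 Å at the saddle; the forecast of 1.80 Å for C9-O6 came out 0.01 Å too long. The product structure has a C9-O6 distance of 1.36 Å at the end of the path. For the bond to chlorine, the substrate has C9-Cl2 measuring 1.72 Å at the reactant end. Set beside it stands C9-Cl2 at 1.84 Å at the transition state; the forecast of 2.20 Å for C9-Cl2 proved 0.36 Å too long. The potential aims to copy ωB97M-V with def2-TZVPD. The energy of the saddle point was lowered by three tenths of a kcal/mol, to match DFT on related steps. The drawing leaves out a hydrogen bond from a hydrogen on nitrogen of the substrate to O6, present at the start.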